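`COC(=O)[C:3]1=[CH:5]CCC[C@H:1]1[N:9]=[N+:7]=[N-:4]`

The six-membered carbocycle of the reactant carries two groups on neighbouring atoms: C3 bears the methyl ester group, and C1, a stereocentre with one hydrogen, bears the azide group through N9. The reaction as drawn is `COC(=O)[C:3]1=[CH:5]CCC[C@H:1]1[N:9]=[N+:7]=[N-:4]>>COC(=O)[C:3]1=[CH:1]CCC[C@@H:5]1[N:4]=[N+:7]=[N-:9]`. As drawn, from left to right, this step is a [3,3]-sigmatropic shift of an allylic azide (Winstein rearrangement). The two sides of this step are mirror images of one molecule, which a drawing without stereo marks does not show: the step is degenerate. In the reactant, the ring double bond joins C3 to C5, and C5 carries one hydrogen and is joined to a ring methylene. C1 is attached to another ring methylene. The azide group is a chain of three nitrogens, N9, N7 and N4, with N7 formally positive and N4 formally negative. Along the step, the N9-C1 bond breaks and the other end of the chain bonds to the ring in a new N4-C5 bond. C3-C5 drops to a single bond, and C1-C3 rises to a double bond. The product has its ring double bond between C1 and C3, C1 now bears one hydrogen and no nitrogen, and C5 is the stereocentre, bearing one hydrogen and the azide group through N4, with N9 as the formally negative end of the chain. Gas phase, electronic energies, barriers from the reactant at its lowest located minimum; the geometries come from B3LYP-D3(BJ)/def2-SVP. Between B3LYP/def2-SVP and B3LYP-D3(BJ)/def2-SVP this step's barrier moves by -2.5 kcal/mol: from 27.8 kcal/mol to 25.3 kcal/mol. In its class 141 steps are computed alike, median move -2.5 kcal/mol; eight of ten moves range from -3.1 kcal/mol to -1.7 kcal/mol: this step lies inside that span. The B3LYP-D3(BJ)/def2-SVP barrier of a next step computed alike is estimated from its B3LYP/def2-SVP barrier by adding the class's median, and 0.8 kcal/mol is the allowance: for eight of ten or more of the counted steps the allowance was enough. If nothing is added, this step's barrier at B3LYP/def2-SVP is 2.5 kcal/mol off the one at B3LYP-D3(BJ)/def2-SVP; adding the median gives 25.3 kcal/mol and leaves 0.0 kcal/mol: within the allowance. None of the 141 steps counted is this step.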